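The forecaster had the drawn structures and the list of changing bonds before it, and none of the calculation's numbers. The reaction as drawn is `c1(OC)cc(cc(NC(=O)c2nn[nH]n2)[c:2]1[O-:4])CC.C[CH2:5][Br:6]>>n1[nH]nnc1C(=O)Nc1[c:2]([O:4][CH2:5]C)c(OC)cc(CC)c1.[Br-:6]`.

In kind, the step is a halide displacement at carbon by an aryloxide.

In the substrate O4 carries the negative charge, and C5 is the methylene carbon of the bromoethane. O4-C5 forms and C5-Br6 breaks.

How high should the barrier be, judged from the structures alone? The forecaster reasoned that the charge on O4 would spread into the ring. It expected the amide with its tetrazole ring to draw density further away, and it expected the amide N-H to lean on O4. That contact should partly loosen as the lone pair turned toward C5. The forecaster thought the methoxy group beside O4 would weaken the oxygen slightly. It concluded that such a stabilised anion should need considerably more than a bare, strongly basic alkoxide.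

What should the transition state look like? The forecaster reasoned that the step would be exothermic or close to neutral, and it argued that the delocalised anion would give up its stabilisation. It expected a transition state roughly central or slightly late. The carbon-bromine bond should be clearly stretched beyond its normal length, and the forming carbon-oxygen bond should stand longer than a finished ether bond.

How high is the barrier in the calculation? To begin with the terms, counting starts at the two partners' complex, with gas-phase electronic energy, unless noted. OrbMol v2 (a neural network potential) provided the energies and geometries. The displacement has a barrier of 14.8 kcal/mol. The blind forecast of 20.0 kcal/mol for the barrier was 5.2 kcal/mol too high. The barrier is that of a single starting conformer.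

What is the shape around C5? The optimised structure has an angle O4-C5-Br6 of 162° at the transition state.

How is the charge shared between the partners? In what follows, GFN2-xTB gave both the charges and the Wiberg bond orders. The substrate has given up charge at the transition state, and the bromoethane has taken up charge at the transition state.

What do the bond orders show? The saddle point has O4-C5 with a bond order of 0.31 at the saddle, C5-Br6 with a bond order of 0.51 and C2-O4 with a bond order of 1.29.

How long is the breaking bond? The reactant has C5-Br6 measuring 1.98 Å at the reactant end of the path, and the saddle point has C5-Br6 measuring 2.46 Å at the transition state. Concerning this bond, the guess of 2.39 Å for C5-Br6 lay 0.07 Å too short.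

And the new ether bond? The product shows O4-C5 of length 1.46 Å at the product end, and the saddle point shows O4-C5 of length 2.05 Å at the saddle point. The guess of 1.97 Å for O4-C5 came out 0.08 Å too short. The potential stands in for ωB97M-V in def2-TZVPD.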